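Notes to self on the oxetane closure. The forecaster thought at once of a thermal four-centre cycloaddition. The forecaster pictured the carbonyl bond of the acid adding across the carbon-carbon double bond of the amino alkene.

What the drawings show comes next, and it needs nobody's opinion. The whole labelled reaction is `C[C:2](O)=[O:1].C/[CH:9]=[CH:5]\N>>C[C:2]1(O)[O:1][CH:9](C)[CH:5]1N`. To fix the names, partner A is `C/[CH:9]=[CH:5]\N`, which bears C5 and C9, and partner B is `C[C:2](=[O:1])O`, which bears O1 and C2. In partner B, C2 carries a methyl group, a hydroxyl group and the doubly bonded O1. In partner A, C5 carries the amino group and C9 carries a methyl group. C2-C5 forms and O1-C9 forms. C5-C9 drops to a single bond, and C2-O1 drops to a single bond. The product `C[CH:9]1[O:1][C:2](C)(O)[CH:5]1N` is a ring of four atoms, made of C2, O1, C9 and C5. C2 keeps its hydroxyl and methyl groups, and C5 keeps its amino group.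

Back to the forecast, kept short. The forecaster reasoned that nitrogen on C5 should push electron density toward C9, so that C9 would be the nucleophilic carbon. It reasoned that the comfortable pairing would therefore join C9 to C2. The pairing asked for is the other one, and the forecaster judged that neither new bond would be a good match of a giving and a taking centre. The forecaster concluded that no polar relief would be on offer, so the step should behave like a forbidden-type four-centre process. From that, the forecaster expected both bonds to grow side by side in a fairly even way, and it expected the climb to be costly. The forecaster argued that both contacts at the saddle point should be of intermediate length, since the two bonds would grow as a pair. It expected the carbon-carbon contact to be the slightly longer of the two, since such a bond would also be the longer one when complete. The forecaster thought that the small ring would leave the reaction with little energy to release, so the saddle point should sit in the middle of the path.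

Now the calculation, geometry to start with. At the saddle point the reacting atoms form a ring of four atoms, and the path has a single stage. The optimised saddle point has a C2-C5 distance of 2.01 Å at the transition state. For reference, the finished bond has a C2-C5 distance of 1.56 Å at the product end of the path. On this carbon-carbon contact: the blind forecast of 2.15 Å for C2-C5 at the transition state came out 0.14 Å too long, which counts as a hit. The other contact comes next, with an O1-C9 distance of 1.98 Å, set against an O1-C9 distance of 1.45 Å at the product end of the path. The blind forecast of 2.00 Å for O1-C9 at the transition state came out 0.02 Å too long, which counts as a hit.

Then the energy, after a note on conventions: the level is M06-2X/def2-TZVP//B3LYP-D3(BJ)/def2-SVP in the gas phase and the energies are given in electronic energy, unless something else is named; a barrier is counted from the separated molecules. The calculation finds a barrier in electronic energy above the separated molecules at M06-2X/def2-TZVP//B3LYP-D3(BJ)/def2-SVP in the gas phase that comes to 65.4 kcal/mol. As for the height, the blind forecast of 40.0 kcal/mol for the barrier in electronic energy above the separated molecules at M06-2X/def2-TZVP//B3LYP-D3(BJ)/def2-SVP in the gas phase came out 25.4 kcal/mol too low.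

Where do the electrons go on the way up? One more convention is needed here: bond orders are Wiberg bond orders in the IAO basis and charges are IAO charges, at B3LYP-D3(BJ)/def2-SVP. Between the two molecules, partner A has given up 0.18 e of charge at the transition state, and partner B has taken up 0.18 e of charge at the transition state. Atom by atom in partner A, the computed charges are -0.21 e on C9 at the reactant end of the path and 0.12 e on C9 at the transition state. Its neighbour has -0.05 e on C5 at the reactant end of the path and -0.19 e on C5 at the transition state. In partner B the oxygen carries -0.47 e on O1 at the reactant end of the path and -0.62 e on O1 at the transition state. The carbonyl carbon carries 0.54 e on C2 at the reactant end of the path and 0.54 e on C2 at the transition state.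

How far along are the bonds at the saddle point? The two old multiple bonds show a bond order of 1.21 for C5-C9 and a bond order of 1.20 for C2-O1. For the two new ones, the bond order of C2-C5 at the transition state, 0.42, is larger than that of O1-C9, 0.32. Counted as progress, C2-C5 has covered 45% of the way to its product bond order at the transition state, while O1-C9 has covered 34% of the way to its product bond order. Averaged out, on average the two forming bonds stand at 40% of their change in bond order. Regarding the place of the saddle point on the path, the blind forecast that the transition state would be central does not hold: the transition state is early.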